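`C[CH:6]=[N+:2]=[N-:9].CC[C:7](C)=[CH2:1]`

I start with the ring of atoms in which the bonds change: C1, C6, N2, N9, C7. At the saddle point these five reacting atoms form a ring. I read them off `C[CH:6]=[N+:2]=[N-:9].CC[C:7](C)=[CH2:1]>>CC[C@@:7]1(C)[N:9]=[N:2][C@@H:6](C)[CH2:1]1`.

One partner is `C[CH:6]=[N+:2]=[N-:9]`. Here C6 carries a methyl group and a hydrogen. N2 has the formal positive charge, N9 the negative one. The other partner is `CC[C:7](C)=[CH2:1]`. Here C1 is the methylene end. C7 carries a methyl group and an ethyl group.

Now the bonds. C6-C1 forms. N9-C7 forms. That makes two new bonds. C6-N2 drops to a single bond. C1-C7 drops to a single bond. The product is `CC[C@:7]1(C)[CH2:1][C@H:6](C)[N:2]=[N:9]1`, with C7 and C6 as its stereocentres.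

That settles what happens. How high is the saddle point? I need a convention before any energy: what follows is electronic energy at B3LYP-D3(BJ)/def2-SVP in the gas phase wherever nothing else is named, with each barrier counted from the separated molecules. The saddle point and the minima on both sides were optimised there, and every other level is a single point on those geometries.

At the geometry's own level I get a barrier in electronic energy above the separated molecules at B3LYP-D3(BJ)/def2-SVP in the gas phase that comes to 12.0 kcal/mol. The two sides are linked by a -36.6 kcal/mol reaction energy in electronic energy between the separate, relaxed molecules of the two sides at B3LYP-D3(BJ)/def2-SVP in the gas phase.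

What does this number owe to the dispersion term? At B3LYP-D3(BJ)/def2-SVP, in electronic energy, the D3(BJ) dispersion term lowers the barrier, counted from the separated molecules, by 7.3 kcal/mol. On the same geometries I then find a barrier in electronic energy above the separated molecules at B3LYP/def2-SVP//B3LYP-D3(BJ)/def2-SVP in the gas phase that comes to 19.2 kcal/mol. Its companion is a -29.2 kcal/mol reaction energy in electronic energy between the separate, relaxed molecules of the two sides at B3LYP/def2-SVP//B3LYP-D3(BJ)/def2-SVP in the gas phase.

Next I change the basis set and keep the term out. The result is a barrier in electronic energy above the separated molecules at B3LYP/6-31G(d)//B3LYP-D3(BJ)/def2-SVP in the gas phase that comes to 17.8 kcal/mol. Against my starting level, in electronic energy in the gas phase, the change from B3LYP-D3(BJ)/def2-SVP to B3LYP/6-31G(d)//B3LYP-D3(BJ)/def2-SVP raises the barrier, counted from the separated molecules, by 5.8 kcal/mol.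

Now another name, with the dispersion term back. I note a barrier in electronic energy above the separated molecules at PBE0-D3(BJ)/def2-SVP//B3LYP-D3(BJ)/def2-SVP in the gas phase that comes to 11.6 kcal/mol. As for the shift, in electronic energy in the gas phase, the change from B3LYP-D3(BJ)/def2-SVP to PBE0-D3(BJ)/def2-SVP//B3LYP-D3(BJ)/def2-SVP moves the barrier, counted from the separated molecules, by 0.3 kcal/mol, which counts as about the same.

Then the next level on my way. It supplies a barrier in electronic energy above the separated molecules at ωB97X-D/def2-TZVP//B3LYP-D3(BJ)/def2-SVP in the gas phase that comes to 17.6 kcal/mol. Here in electronic energy in the gas phase, the change from B3LYP-D3(BJ)/def2-SVP to ωB97X-D/def2-TZVP//B3LYP-D3(BJ)/def2-SVP raises the barrier, counted from the separated molecules, by 5.6 kcal/mol. For the reaction it has a -40.0 kcal/mol reaction energy in electronic energy between the separate, relaxed molecules of the two sides at ωB97X-D/def2-TZVP//B3LYP-D3(BJ)/def2-SVP in the gas phase.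

One level remains. On those geometries it returns a barrier in electronic energy above the separated molecules at M06-2X/6-31G(d)//B3LYP-D3(BJ)/def2-SVP in the gas phase that comes to 13.5 kcal/mol. For the reaction I write down a -46.0 kcal/mol reaction energy in electronic energy between the separate, relaxed molecules of the two sides at M06-2X/6-31G(d)//B3LYP-D3(BJ)/def2-SVP in the gas phase. How does its barrier stand against the geometry's own level? In electronic energy in the gas phase, the change from B3LYP-D3(BJ)/def2-SVP to M06-2X/6-31G(d)//B3LYP-D3(BJ)/def2-SVP raises the barrier, counted from the separated molecules, by 1.6 kcal/mol.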